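How much does the barrier of this step change when I switch the level of theory?

Good question, and we begin with the molecules. Look at what sits on the reacting atoms in `C1CCC([C:1]([CH:9]=[C:6]=[O:7])=[O:3])C1.C[C:10]#[C:4]C>>C[c:10]1[o:3][c:1](C2CCCC2)[cH:9][c:6](=[O:7])[c:4]1C`. C1 carries the cyclopentyl group and the carbonyl oxygen O3. Next to it stands C9, which bears one hydrogen and is joined to C6, the carbon that holds O7. On the other partner, C10 and C4 are the two alkyne carbons, and each bears a methyl group. Two bonds form: O3-C10 at one end and C6-C4 at the other. The chain O3, C1, C9, C6 closes on the alkyne pair C10, C4. The product has a six-membered ring. In the drawn product, C1-C9 rises to a double bond, while O3-C1 and C9-C6 each drop to a single bond and C10-C4 drops from a triple to a double bond. As drawn, from left to right, this step is a [4+2] cycloaddition of an alpha-oxoketene with an alkyne to a 4H-pyran-4-one.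

Now to your question. The saddle point of this step and the minima on both sides were optimised at B3LYP-D3(BJ)/def2-SVP, and that is the geometry's own level. Every other level here is a single point on those same geometries. Two levels of that kind stand beside it, M06-2X/6-311+G(d,p) and ωB97X-D/6-311+G(d,p). Three things are open, then. What does going to the first of these do to the barrier? What does going to the second do? And how high is the barrier at each level? One convention comes before any energy: what follows is electronic energy at B3LYP-D3(BJ)/def2-SVP in the gas phase wherever nothing else is named, with each barrier counted from the complex of the two partners.

Take the shifts one level at a time, starting with the level named first. Set against B3LYP-D3(BJ)/def2-SVP, M06-2X/6-311+G(d,p)//B3LYP-D3(BJ)/def2-SVP raises the barrier, counted from the complex of the two partners, by 7.2 kcal/mol, both in electronic energy in the gas phase. Now the second level, on the same geometries. Set against B3LYP-D3(BJ)/def2-SVP, ωB97X-D/6-311+G(d,p)//B3LYP-D3(BJ)/def2-SVP raises the barrier, counted from the complex of the two partners, by 6.9 kcal/mol, both in electronic energy in the gas phase.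

With both shifts in hand, turn to the heights themselves, the geometry's own level in front and the other two in the order just taken. On the geometries optimised at B3LYP-D3(BJ)/def2-SVP, the saddle point's and those of the minima on both sides, the barrier in electronic energy above the complex of the two partners in the gas phase comes to 20.6 kcal/mol at B3LYP-D3(BJ)/def2-SVP, 27.8 kcal/mol at M06-2X/6-311+G(d,p) and 27.5 kcal/mol at ωB97X-D/6-311+G(d,p).

What about the two ends of the path? The step has a reaction energy of -54.4 kcal/mol in electronic energy between the minima at the two ends of the path at B3LYP-D3(BJ)/def2-SVP in the gas phase. Beside it stands a reaction energy of -49.4 kcal/mol in electronic energy between the minima at the two ends of the path at M06-2X/6-311+G(d,p)//B3LYP-D3(BJ)/def2-SVP in the gas phase. The third figure is a reaction energy of -49.9 kcal/mol in electronic energy between the minima at the two ends of the path at ωB97X-D/6-311+G(d,p)//B3LYP-D3(BJ)/def2-SVP in the gas phase.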